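`C[C:10](=[O:7])[C:3](C(F)F)=[C:9]=[O:5].CS(=O)(=O)/[N:2]=[CH:1]/C>>CS(=O)(=O)[N:2]1[C:9](=[O:5])[C:3](C(F)F)=[C:10](C)[O:7][C@@H:1]1C`

`C[C:10](=[O:7])[C:3](CC#N)=[C:9]=[O:5].CS(=O)(=O)/[N:2]=[CH:1]/C>>CS(=O)(=O)[N:2]1[C:9](=[O:5])[C:3](CC#N)=[C:10](C)[O:7][C@@H:1]1C`

One class holds both reactions shown: taken from left to right as drawn, either one is a [4+2] cycloaddition of an alpha-oxoketene with an imine to a 2,3-dihydro-1,3-oxazin-4-one.

The one change: where the difluoromethyl member has a difluoromethyl group on C3, the cyanomethyl member has a cyanomethyl group. On the left-hand side of each reaction stand two separate molecules. One is the alpha-oxoketene, in which C3 carries the varied group, the ketene carbon C9 with its oxygen O5, and the ketone carbon C10 with its oxygen O7 and a methyl group. The other is the imine, the same in both members, with a methyl group on C1 and a methylsulfonyl group on N2. On the right-hand side of each reaction stands one molecule with a six-membered ring. Going round, that ring runs N2, C9, C3, C10, O7, C1. Two bonds are new on this side: O7-C1 forms, and C9-N2 forms. No pair of atoms loses its bond outright in the drawing. C1-N2 drops to a single bond, O7-C10 drops to a single bond, and C3-C9 drops to a single bond. C10-C3 rises to a double bond. The varied group sits directly on C3 on both sides, and C3 is itself an atom whose bonds change. On the left-hand side C3 stands between C9 and C10; on the right-hand side it is a ring atom with those same two neighbours.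

Reaction energies are ranked with their signs, the more negative being the lower, and not ranked at 1.0 kcal/mol or less apart; only the level changes; the reaction energies stay electronic and in the gas phase; structures are not part of the comparison: reactants and products are those optimised at B3LYP-D3(BJ)/def2-SVP for both levels; for both members the reaction energy is taken between the separate, relaxed molecules of the two sides, right-hand side less left-hand side.

The difluoromethyl member's reaction energy at B3LYP-D3(BJ)/def2-SVP amounts to -41.9 kcal/mol, the cyanomethyl member's to -42.4 kcal/mol; the two differ by 0.5 kcal/mol: too close to call.

At B3LYP-D3(BJ)/def2-TZVP the reaction energy of the difluoromethyl member is -29.8 kcal/mol and that of the cyanomethyl member -31.1 kcal/mol, so that the cyanomethyl member lies 1.3 kcal/mol lower.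

The difference, the cyanomethyl member's reaction energy less the difluoromethyl member's, is itself a reaction energy: that of a formal exchange, the cyanomethyl member's reaction run forwards and the difluoromethyl member's run backwards.

The step from B3LYP-D3(BJ)/def2-SVP to B3LYP-D3(BJ)/def2-TZVP changes the reaction energy of the difluoromethyl member by +12.1 kcal/mol and that of the cyanomethyl member by +11.3 kcal/mol; the difference between the two changes by 0.8 kcal/mol, from -0.5 kcal/mol to -1.3 kcal/mol.

In this class, where 40 pairs of 35 reactions are counted, by size, reaction energies shift by 11.2 kcal/mol in the median and differences change by 0.5 kcal/mol; eight in ten differences change by no more than 1.2 kcal/mol; a lower member is named at B3LYP-D3(BJ)/def2-SVP in 29 pairs; at B3LYP-D3(BJ)/def2-TZVP that member stays lower in 29, gives way in none, and the call is too close in none; the pairs counted for the class include this pair.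

In the case of one more pair from this class, carry the difference at B3LYP-D3(BJ)/def2-SVP over unchanged; eight times out of ten the difference at B3LYP-D3(BJ)/def2-TZVP lies within 1.2 kcal/mol of that; in 29 of the 29 ranked pairs the lower member stays the same; single reaction energies are shifted at least twice as much, 11.2 kcal/mol against 0.5 kcal/mol in the median; the 1.2 kcal/mol reflects how the differences scatter, not how accurate either level is.

For this pair the rule is off by 0.8 kcal/mol, a miss within the 1.2 kcal/mol that covers eight pairs in ten; and a ranking is possible at B3LYP-D3(BJ)/def2-TZVP (the cyanomethyl member lower) but not at B3LYP-D3(BJ)/def2-SVP.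

How often such an estimate holds was counted on some computed cases of the class; for further cases it may hold less often.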